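Look at what sits on the reacting atoms, and keep the whole reaction in view: `[CH:3]#[N+:5][NH-:1].CC/[CH:6]=[CH:2]/C>>CC[C@H:6]1[CH:3]=[N:5][NH:1][C@@H:2]1C`. What does the left-hand partner carry? In `[CH:3]#[N+:5][NH-:1]` you have a chain of three heavy atoms, C3, N5 and N1. C3 bears one hydrogen and is triple-bonded to N5; N1 bears one hydrogen and the formal minus charge; N5, in the middle, bears the formal plus charge and no hydrogen. This chain carries nothing else. And the other partner? In `CC/[CH:6]=[CH:2]/C` the double bond runs between C6 and C2. C2 carries a methyl group and one hydrogen, C6 carries an ethyl group and one hydrogen, and the two groups stand trans across the double bond as drawn.

Now, what must happen to reach `CC[C@H:6]1[CH:3]=[N:5][NH:1][C@@H:2]1C`? Walk around the product and you meet C3, N5, N1, C2 and C6, then C3 again, so a ring of five atoms closes, with three carbons and two nitrogens in it. Two bonds form: C3-C6 and N1-C2. C6-C2 drops to a single bond. C3-N5 is drawn triple in the left-hand partner and double in the product. The product as drawn bears no formal charges. Where do the groups end up? The methyl group stays on C2, now bonded to N1, and the ethyl group stays on C6, now bonded to C3. N1 keeps its hydrogen, and so does C3. C2 and C6 are the two stereocentres of the product. Every atom of both partners stays in the product. At the saddle point of this step the reacting atoms form a ring of five atoms.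

Energies are electronic, at B3LYP-D3(BJ)/def2-SVP; the barrier is counted from the complex of the two partners; each number in a solvent rests on single points at the gas-phase geometries and is set against the gas phase; 0.5 kcal/mol or less counts as about the same. How high is the saddle point that joins C3 to C6 and N1 to C2 in the same step? The calculation gives a barrier of 12.1 kcal/mol in the gas phase for this step. With the conductor-like model, acetonitrile raises the barrier by 1.2 kcal/mol; toluene raises it by 0.7 kcal/mol. With SMD, acetonitrile raises the barrier by 0.8 kcal/mol; toluene raises it by 0.4 kcal/mol: the second counts as about the same as in the gas phase. For each solvent the two continuum models, the conductor-like one and SMD, give barriers within 0.5 kcal/mol of each other. Charges are IAO charges. The labelled atoms are C3, N5 and N1 of the three-atom chain and the alkene carbons C6 and C2, and at them C3-C6 and N1-C2 form, C6-C2 drops to a single bond, and C3-N5 is drawn triple in the left-hand partner and double in the product. At the transition state the labelled atoms bear 0.23 e less charge, signs aside, than at the reactant end of the path. In every 100 steps computed alike whose labelled atoms bear over 0.10 e less charge, signs aside, at the transition state, acetonitrile in the conductor-like model lowers the barrier in 31, raises it in 33 and leaves it about the same in 36: this step belongs to the 33 with the higher barrier; in SMD acetonitrile raises this step's barrier.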